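The question: for the step `Cl[C:1]#[N+:2][N-:8]c1ccccc1.C=CC[CH:4]=[CH2:7]>>C=CC[C@H:4]1[C:1](Cl)=[N:2][N:8](c2ccccc2)[CH2:7]1`, how high is the barrier, how long are C1-C4 and N8-C7 at the transition state, and where on the path does that transition state lie?

The forecaster thought of C1 and N8 as the two reactive ends of the first structure, a carbon with its chlorine and a nitrogen with its phenyl ring. As drawn, from left to right, this step is a 1,3-dipolar cycloaddition of a nitrile imine to an alkene. Partner A is `Cl[C:1]#[N+:2][N-:8]c1ccccc1`, which bears C1, N2 and N8, and partner B is `C=CC[CH:4]=[CH2:7]`, which bears C4 and C7.

As drawn, C1 carries the chlorine, N8 carries the phenyl ring, and N2 sits between them. C4 carries the allyl chain, and C7 is the methylene end of the double bond. Two bonds form, C1-C4 and N8-C7. C4-C7 drops to a single bond, and C1-N2 drops from a triple to a double bond. The second double bond of partner B stays as drawn. The product carries a five-membered ring. Read around from C1, it runs to N2, then N8, then C7, then C4 and back to C1. The formal charges on N2 and N8 in partner A are gone in the product.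

The forecaster reasoned that the carbon end of partner A would be the more reactive and more nucleophilic of the two ends. It thought that the phenyl ring would delocalize the electrons on N8 and make that nitrogen less nucleophilic. The forecaster expected C1-C4 to be the shorter bond at the transition state, with N8-C7 lagging behind it. The forecaster judged that partner A would be quite reactive. It expected the double bond of partner B to be unstrained and only weakly deactivated by its allyl substituent. A figure for the barrier from the complex of the two partners should follow from those two points. The transition state should lie early, with long forming bonds and little pyramidalization at the alkene carbons. The forecaster reasoned that a strongly exothermic ring-forming step would go with that early position.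

The calculation starts from the saddle point between the complex and the product. That saddle point has a single imaginary frequency of 215i cm-1. The path runs in one stage. The motion across the saddle point can be divided between the two forming bonds. C1-C4 makes up 64% of the stretching of the two forming bonds in the imaginary mode, and N8-C7 makes up 36% of the stretching of the two forming bonds in the imaginary mode.

How long are the forming bonds at that point? The optimised structure has C1-C4 at 2.39 Å at the transition state. The forecast of 2.20 Å for C1-C4 proved 0.19 Å too short. For the nitrogen end the saddle point shows N8-C7 at 2.54 Å, and the forecast of 2.50 Å for N8-C7 proved 0.04 Å too short, which counts as a hit. The finished ring has C1-C4 at 1.51 Å at the product end of the path and N8-C7 at 1.47 Å.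

By bond order is meant the Wiberg bond order in the IAO basis, at B3LYP-D3(BJ)/def2-SVP. Across the forming contacts the computed structure carries a bond order of 0.19 for C1-C4 at the transition state and a bond order of 0.15 for N8-C7. Inside the partners the same structure carries a bond order of 1.75 for C4-C7 and a bond order of 1.42 for N2-N8. On the scale that runs from one end of the path to the other, C1-C4 stands at 20% of its change in bond order, and N8-C7 stands at 16% of its change in bond order. The two forming bonds have made 18% of their change in bond order on average, and the blind forecast that the transition state would be early holds: this is an early transition state.

What do the separate partners offer in their frontier orbitals? Partner A has the HOMO of partner A at -6.1 eV at B3LYP-D3(BJ)/def2-SVP and the LUMO of partner A at -2.4 eV at B3LYP-D3(BJ)/def2-SVP. Partner B has the HOMO of partner B at -7.0 eV at B3LYP-D3(BJ)/def2-SVP and the LUMO of partner B at 0.2 eV at B3LYP-D3(BJ)/def2-SVP. The gap from the HOMO of partner B to the LUMO of partner A at B3LYP-D3(BJ)/def2-SVP, 4.6 eV, is smaller than the gap from the HOMO of partner A to the LUMO of partner B at B3LYP-D3(BJ)/def2-SVP, 6.3 eV.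

The energies come next. What follows is electronic energy at ωB97M-V/def2-TZVP on geometries from B3LYP-D3(BJ)/def2-SVP in the gas phase, with each barrier counted from the complex of the two partners, wherever nothing else is named. The step as a whole carries a reaction energy that comes to -72.4 kcal/mol between the minima at the two ends of the path, in electronic energy at ωB97M-V/def2-TZVP//B3LYP-D3(BJ)/def2-SVP in the gas phase. Bringing each partner into its transition-state shape has a price, and the electronic distortion energy of partner A at B3LYP-D3(BJ)/def2-SVP in the gas phase, 7.2 kcal/mol, is larger than that of partner B, 3.1 kcal/mol. Against that price stands an electronic interaction energy of -11.6 kcal/mol between the two distorted partners at the transition state at B3LYP-D3(BJ)/def2-SVP in the gas phase.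

How high, then, is the climb? Last comes a barrier of 7.8 kcal/mol above the complex of the two partners, in electronic energy at ωB97M-V/def2-TZVP//B3LYP-D3(BJ)/def2-SVP in the gas phase. The blind forecast of 13.0 kcal/mol for the barrier in electronic energy above the complex of the two partners at ωB97M-V/def2-TZVP//B3LYP-D3(BJ)/def2-SVP in the gas phase proved 5.2 kcal/mol too high.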